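A: How high is the climb when the phenyl group moves from oxygen to sulfur in this thiono compound?

B: Start at the reactant end of the path, with the molecule exactly as drawn, and read the whole reaction across the arrow: `c1cc[c:3]([O:5][C:4](c2ccco2)=[S:6])cc1>>c1cc[c:3]([S:6][C:4](c2ccco2)=[O:5])cc1`. The molecule holds two rings, a six-membered phenyl ring and a five-membered furan ring. On the left, C3 of the phenyl ring is bonded to O5, O5 is bonded to C4, and C4 carries the furan ring and a double bond to S6. On the right, C3 is bonded to S6, S6 is bonded to C4, and C4 carries the furan ring and a double bond to O5.

As drawn, from left to right, this step is a 1,3 shift of an aryl group from oxygen to sulfur in O-aryl thiono compounds.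

C3 is the atom that changes partners: C3-S6 forms and C3-O5 breaks. At C4 the drawing changes too: O5-C4 rises to a double bond and C4-S6 drops to a single bond. O5 and S6 stay bonded to C4 on both sides of the arrow, so what differs is which of them holds the phenyl group and which holds the double bond. The furan ring and the other five carbons of the phenyl ring appear in none of these changes.

Now we walk the path, and for that you need two conventions. What follows is electronic energy at B3LYP-D3(BJ)/def2-SVP in the gas phase, with each barrier counted from the minimum at the reactant end of the path, wherever nothing else is named. The bond orders are of Wiberg's kind, in the IAO basis. The path runs in one stage.

Where on the path does the transition state lie? The transition state comes at 49% of the stretch of the path in which the bonds change. Look there at C3 and at its two partners, S6 and O5. The point at 49% of the stretch of the path in which the bonds change has an electronic energy at B3LYP-D3(BJ)/def2-SVP in the gas phase of 41.9 kcal/mol above the minimum at the reactant end of the path, with 2.30 Å for C3-S6 (bond order 0.54), 1.87 Å for C3-O5 (0.43).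

How high is that climb, counted from the reactant end? It comes out as a barrier of 41.9 kcal/mol at B3LYP-D3(BJ)/def2-SVP in the gas phase, in electronic energy, above the minimum at the reactant end of the path. Beside it the calculation places a barrier of 43.5 kcal/mol at ωB97M-V/def2-TZVP//B3LYP-D3(BJ)/def2-SVP in the gas phase, in electronic energy, above the minimum at the reactant end of the path.

Is this transition state early, central or late? Early or late is judged here by the bond orders: on average the two forming and breaking bonds have come 54% of their way at the transition state (early under 40%, late over 60%), which makes it central; the place on the way, in per cent of the stretch, is a second measure.

Next, look again at C3-S6 and C3-O5 on the far side of the transition state. The point at 76% of the stretch of the path in which the bonds change has an electronic energy at B3LYP-D3(BJ)/def2-SVP in the gas phase of 30.2 kcal/mol above the minimum at the reactant end of the path, with 2.12 Å for C3-S6 (bond order 0.85), 2.12 Å for C3-O5 (0.12). From the point at 76% of that stretch the energy has 39.7 kcal/mol yet to fall to the minimum at the product end of the path. The step has a -9.5 kcal/mol reaction energy at B3LYP-D3(BJ)/def2-SVP in the gas phase, in electronic energy, between the minima at the two ends of the path.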